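`C1COC([C:5]#[N+:8][S-:4])O1.Fc1cccc([CH:1]=[O:3])c1`

What does swapping the group on C5 do to the barrier of this ring closure, and where in the transition state does the swap show up? The reaction as drawn, for the 1,3-dioxolan-2-yl member: `C1COC([C:5]#[N+:8][S-:4])O1.Fc1cccc([CH:1]=[O:3])c1>>Fc1cccc([C@H:1]2[S:4][N:8]=[C:5](C3OCCO3)[O:3]2)c1`. The methoxymethyl member starts from `COCC#[N+][S-]` and meets the same aldehyde, `O=Cc1cccc(F)c1`.

Reading the drawing first. C5 is bonded to N8, and N8 to S4. The aldehyde brings C1 and O3. Two bonds form, C5-O3 and S4-C1, so a ring closes, O3-C1 drops to a single bond, and C5-N8 drops from a triple to a double bond.

Now the change itself. The varied group hangs directly on C5, an atom that gains a bond. In the 1,3-dioxolan-2-yl member, the carbon attached to C5 holds two ring oxygens. In the methoxymethyl member, it is a methylene carrying one methoxy oxygen. Everything else is identical, down to the fluorine on the aryl ring.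

Open questions for these notes. How high is each barrier? Does the swap reach C5-O3, the new bond at the carbon holding the group? Does it reach S4-C1, across the forming ring? What charge sits on C5? Where does the step end?

Energies come in here, and the convention for all of them: unless the sentence names something else, read every energy as electronic energy at ωB97M-V/def2-TZVP on geometries from B3LYP-D3(BJ)/def2-SVP in the gas phase and every barrier as measured from the separated molecules. For this pair, from the 1,3-dioxolan-2-yl member to the methoxymethyl member the barrier in electronic energy above the separated molecules at ωB97M-V/def2-TZVP//B3LYP-D3(BJ)/def2-SVP in the gas phase goes up by 2.5 kcal/mol, from 1.0 kcal/mol to 3.5 kcal/mol.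

On to each member's transition state, with one definition to keep in mind: by bond order is meant the Wiberg bond order in the IAO basis, by charge the IAO charge, at B3LYP-D3(BJ)/def2-SVP. For its position on the path, the transition state is early in both members. The swap sits on C5. The bond to ask about is C5-O3. Then comes S4-C1, with the charges on S4, O3 and C1 beside them. The two members are about the same in the share of its change in bond order that C5-O3 has made, the share of its change in bond order that S4-C1 has made, the charge on S4, the charge on O3 and the charge on C1, all at the transition state.

Still open is C5, the atom holding the group. The calculation puts 0.19 e on C5 at the transition state of the 1,3-dioxolan-2-yl member, beside 0.21 e on C5 at the transition state of the methoxymethyl member.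

Next, the far end of the step, the product of each member: the reaction energy in electronic energy between the separate, relaxed molecules of the two sides at ωB97M-V/def2-TZVP//B3LYP-D3(BJ)/def2-SVP in the gas phase for the methoxymethyl member, -40.0 kcal/mol, is higher than that for the 1,3-dioxolan-2-yl member, -41.6 kcal/mol.

Note to self, the same pair of barriers on the geometries' own footing: the barrier in electronic energy above the separated molecules at B3LYP-D3(BJ)/def2-SVP in the gas phase for the 1,3-dioxolan-2-yl member, -3.5 kcal/mol, is lower than that for the methoxymethyl member, 0.5 kcal/mol.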